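Begin at the reactant end of the path, before any bond has started to change. Two molecules are present, and the whole step, with its reacting atoms labelled, is `[CH2:9]=[O+:8][O-:1].Fc1c(F)c(F)c(C[OH:3])c(F)c1F>>Fc1c(F)c(F)c(C[O:3][CH2:9][O:8][OH:1])c(F)c1F`. As drawn, from left to right, this step is a gas-phase addition of the O-H bond of a single water or alcohol molecule across a carbonyl oxide.

What are you looking at on the left? The carbonyl oxide is a chain of three heavy atoms: C9, O8 and O1. C9 is a methylene carbon: it carries two hydrogens, and O8 is its one heavy neighbour. C9-O8 is drawn as a double bond. O8 bears a formal positive charge, and O1, the end of the chain, bears a formal negative charge and is bonded to O8 alone.

And the other molecule? It is pentafluorobenzyl alcohol. Its benzene ring has six carbons: five bear a fluorine, and the sixth bears a methylene group. The ring carbon that holds this methylene group has two ring neighbours, and each of them bears a fluorine. The methylene carbon carries the hydroxyl group, whose oxygen is O3 and whose hydrogen is H3. So O3 has two neighbours as drawn, the benzylic carbon and H3.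

Now read the right side. Where has H3 gone? It sits on O1, so O1-H3 forms and O3-H3 breaks. And what has O3 picked up in its place? It is bonded to C9, so C9-O3 forms. That makes two bonds that form and one that breaks, all in the same step, and four atoms stand at these three bonds: C9, O3, O1 and H3. C9-O8 drops to a single bond, and O8 and O1 carry no formal charge in the product.

Follow the product's chain outward from the ring: the benzylic methylene group, O3, C9, O8, O1 and H3. C9 keeps its two hydrogens and now has two oxygen neighbours, O3 and O8. O8 is still bonded to O1, and the chain ends in a hydroperoxide group. The ring, its five fluorines and the benzylic methylene group are drawn alike on both sides.

How far a bond has come means the share that it has made of its change in Wiberg bond order between the path's two ends; energies are electronic, at B3LYP-D3(BJ)/def2-SVP, in the gas phase, counted from the complex of the two partners. This step's barrier is 6.6 kcal/mol and its reaction energy -37.8 kcal/mol. The saddle point in numbers: C9-O3 2.03 Å (bond order 0.33), O1-H3 1.50 Å (bond order 0.26) and O3-H3 1.06 Å (bond order 0.62). On the mean the three forming and breaking bonds have come 23% of their way at the saddle point; the 79 steps of its class computed alike show a median of 27%, eight of ten between 20% and 32%: this step lies inside that span. Up to a reaction energy of -31.0 kcal/mol, their median, these steps make up the more downhill half, with saddle points at a median of 23%; the other half at 29%: in this class the bonds have come less far at the saddle points of the more downhill steps; this step is of the more downhill half. Beside two other classes computed alike, from the most downhill on, each with its median reaction energy and the median of how far the bonds have come at its saddle points: 66 steps of the kind a 1,3-dipolar cycloaddition of a nitrile imine to a carbonyl group: -43.4 kcal/mol, 26%; this step's own class, 79 steps: -31.0 kcal/mol, 27%; 46 steps of the kind a five-centre loss of nitrous acid from a nitroalkane: +17.8 kcal/mol, 61%. In this step's class the bonds have come within 7 points of the class's median in eight of ten or more of the steps: so much to allow for on a next step of the class; less far the more downhill that next step is.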